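Which bonds have to be made and broken, label by label, in `COC(=O)c1ccc(C[CH2:2][C:9](=O)[CH:4]=[N+:8]=[N-:5])cc1>>COC(=O)c1ccc(C[CH2:2][CH:4]=[C:9]=O)cc1.[N:8]#[N:5]`?

As drawn, from left to right, this step is a Wolff rearrangement.

One bond has to be made, and C2-C4 is that new bond. Two bonds have to be broken: C2-C9 breaks, and C4-N8 breaks. Two other bonds change their order: C9-C4 rises to a double bond, and N8-N5 rises to a triple bond.

Now look at what carries these labels in the reactant, `COC(=O)c1ccc(CCC(=O)C=[N+]=[N-])cc1`. It is a diazo ketone at the end of a chain of two methylene carbons, and that chain is attached to a benzene ring. The ring has two substituents, para to each other: the chain and a methyl ester group. The ring and the ester group carry no label, and none of their bonds changes in the drawing.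

C2 is the methylene carbon bonded to C9; it bears two hydrogens and the other methylene carbon of the chain. C9 is the carbonyl carbon, bonded to C2 and C4, with its oxygen attached by a double bond. C4 is the diazo carbon: it bears one hydrogen and is bonded to C9 and to N8. N8 is the central nitrogen, with a formal positive charge, and N5 is the terminal nitrogen, with a formal negative charge.

What is new in the ketene `COC(=O)c1ccc(C[CH2:2][CH:4]=[C:9]=O)cc1` is its chain end: C4 now bears C2, its hydrogen and a double bond to C9, and C9 bears that double bond and its oxygen. N8 and N5 make up dinitrogen, `N#N`, a neutral molecule.

In this class one molecule passes through the saddle point; level, geometries and harmonic frequencies: B3LYP-D3(BJ)/def2-SVP, gas phase; both barriers count from the reactant at its lowest located minimum.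

Vibrations keep half a quantum each even at absolute zero: the zero-point energy; its change on the way to the saddle point goes into the barrier.

44.1 kcal/mol in electronic energy, 40.6 kcal/mol with zero-point energy: a correction of -3.5 kcal/mol.

Four in five of 104 counted reactions of the class show a correction from -3.9 kcal/mol to -3.3 kcal/mol, median -3.6 kcal/mol.

A margin of 0.3 kcal/mol around the electronic barrier less 3.6 kcal/mol took in at least four in five of these reactions: keep it for a further reaction.

Here: 40.5 kcal/mol with the median correction, 40.6 kcal/mol by the calculation: 0.1 kcal/mol apart, inside the margin. With the geometries unchanged, a better level, ωB97M-V/def2-TZVP, gives this step an electronic barrier of 35.1 kcal/mol.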